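The bonds to be made and broken in this case stand in the labelled reaction `O=[c:8]1[o:3][c:9](-c2cccc(-c3ccccc3Cl)c2)[n:4][s:5]1>>O=[C:8]=[O:3].Clc1ccccc1-c1cccc([C:9]#[N+:4][S-:5])c1`. Two bonds break, C9-O3 and S5-C8, and no new bond forms between atoms that were apart. Two further bonds change in order: C8-O3 rises to a double bond, and C9-N4, drawn inside the ring of the reactant, stands as a triple bond in the product.

The reactant `O=[c:8]1[o:3][c:9](-c2cccc(-c3ccccc3Cl)c2)[n:4][s:5]1` holds a five-membered ring, and its members run C8, O3, C9, N4, S5 and back to C8. C8 carries the exocyclic oxygen and has two ring neighbours, O3 and S5. C9 carries the aryl group and has two ring neighbours as well, O3 and N4. Cutting C9-O3 and S5-C8 therefore divides the ring into two fragments. One fragment is C8 with O3 and the exocyclic oxygen, which is carbon dioxide, `O=[C:8]=[O:3]`. The other fragment is C9, N4 and S5, still attached to the aryl group, `Clc1ccccc1-c1cccc([C:9]#[N+:4][S-:5])c1`. In that product C9 is bound to N4 and N4 to S5, with a formal positive charge drawn on N4 and a formal negative charge on S5. The bond between nitrogen and sulfur is drawn on both sides of the arrow and stands on neither list of changes. The aryl group is a phenyl ring joined to C9, with a second phenyl ring at its meta position, and that second ring has chlorine on the carbon next to the link between the two rings. Neither ring bears a label, and both appear as drawn in the product. One reactant thus gives two products, and every drawn change of bonding lies among the five ring atoms and the exocyclic oxygen's carbon neighbour.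

No structure was relaxed in a solvent: each number there rests on single points at the gas-phase geometries and is set against the gas phase; energies are electronic, at B3LYP-D3(BJ)/def2-SVP, the barrier counted from the minimum at the reactant end of the path; 0.5 kcal/mol or less counts as about the same. For this fragmentation the calculation finds a barrier of 33.9 kcal/mol in the gas phase. In the conductor-like model acetonitrile lowers the barrier by 1.0 kcal/mol and toluene lowers it by 0.5 kcal/mol: the second counts as about the same as in the gas phase. In SMD acetonitrile lowers the barrier by 1.4 kcal/mol and toluene lowers it by 0.8 kcal/mol. The conductor-like model and SMD lie within 0.5 kcal/mol of each other in the barrier, for each solvent. Charges are IAO charges. The labelled atoms are C8, O3, C9, N4 and S5, the ring atoms of the drawn reactant; C9-O3 and S5-C8 break at them, C8-O3 rises to a double bond and C9-N4 gains bond order. The labelled atoms bear 0.21 e less charge, whatever its sign, at the transition state than at the reactant end of the path. In every 100 steps computed alike whose labelled atoms bear over 0.10 e less charge, signs aside, at the transition state, acetonitrile in the conductor-like model lowers the barrier in 31, raises it in 34 and leaves it about the same in 35: this step belongs to the 31 with the lower barrier; in SMD acetonitrile lowers this step's barrier. On the same geometries the more reliable ωB97M-V/def2-TZVP gives this step a gas-phase barrier of 41.6 kcal/mol.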